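`Brc1ccc(-[c:2]2[n:1][n:6][cH:11][n:5][n:3]2)cc1.[CH:10]#[CH:9]>>Brc1ccc([C@@:2]23[N:1]=[N:6][C@@H:11]([N:5]=[N:3]2)[CH:9]=[CH:10]3)cc1`

`Brc1ccc(-[c:2]2[n:1][n:6][cH:11][n:5][n:3]2)cc1.C[C:10]#[CH:9]>>C[C:10]1=[CH:9][C@@H:11]2[N:6]=[N:1][C@@:2]1(c1ccc(Br)cc1)[N:3]=[N:5]2`

As drawn, from left to right, either reaction is a Diels-Alder reaction of an azine with an alkyne.

One group separates the two structures: the hydrogen on C10 of the alkyne in the hydrogen member is a methyl group in the methyl member. The alkyne is ethyne in the hydrogen member and propyne in the methyl member, and C9 carries a hydrogen in both. The other molecule is common to both members: a tetrazine, a six-membered ring of four nitrogen atoms and two carbon atoms, running C2, N1, N6, C11, N5, N3. C2 carries a para-bromophenyl group and C11 a hydrogen. In both members two bonds form, C2-C10 and C11-C9, and no bond breaks as drawn. In the same step, N1-N6 and N3-N5 rise to a double bond, C2-N1, C2-N3, N5-C11 and N6-C11 drop to a single bond, and C10-C9 changes from a triple to a double bond. The methyl group stands directly on a reacting atom: C10 gains the bond to C2, the ring carbon with the bromophenyl group. Each product is a bicyclic adduct with C2 and C11 as bridgeheads, joined by three two-atom bridges: N1-N6, N3-N5 and C10-C9, each a double bond as drawn. In the product of the methyl member, the methyl group lies on the bridge carbon C10, next to the bridgehead C2.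

Both kinds of energy are computed on one set of geometries, optimised at B3LYP-D3(BJ)/def2-SVP, with the harmonic frequencies from there; the barriers are given at B3LYP-D3(BJ)/def2-SVP, in the gas phase, all of them; a barrier means, for both members, the height above the separated molecules; which barrier is the lower is said only for gaps over 1.0 kcal/mol; 298.15 K and 1 atm, ideal gas, are the conditions of the free energies; two freely moving molecules have become one body at the saddle point, which trades translation and rotation for vibration, and the free energy counts this trade where the electronic energy does not.

For the hydrogen member the barrier in electronic energy is 14.4 kcal/mol, for the methyl member it is 13.1 kcal/mol; the gap is 1.3 kcal/mol, and the lower barrier is the methyl member's.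

The hydrogen member comes to a barrier of 25.6 kcal/mol in free energy, the methyl member to one of 26.0 kcal/mol; with 0.4 kcal/mol between the two, the barriers are too close to call.

Going from electronic energy to free energy, the barrier of the hydrogen member moves by +11.2 kcal/mol, that of the methyl member by +12.9 kcal/mol; the methyl member's barrier less the hydrogen member's makes a gap of -1.3 kcal/mol before the change and of +0.4 kcal/mol after, a move of 1.7 kcal/mol.

Over 150 counted pairs, made of 119 reactions of this class, a single barrier moves by a median of 13.5 kcal/mol, the gap of a pair by a median of 1.1 kcal/mol, signs left aside; eight of ten gaps stay within 1.7 kcal/mol; of the 74 pairs with a called gap in electronic energy the order is the same in free energy for 43, the other way round for 1 and too close to call for 30; this pair is among those counted.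

For a further pair of this class, the estimate of the gap in free energy is the gap in electronic energy, to within 1.7 kcal/mol in eight cases of ten; against a gap's 1.1 kcal/mol, a barrier's own median move is 13.5 kcal/mol: twice as much or more; these numbers leave aside how near the harmonic treatment comes to the truth.

For this pair the gap's move is 1.7 kcal/mol: within the 1.7 kcal/mol that covers eight cases of ten; the methyl member has the lower barrier in electronic energy; in free energy the two are too close to call.

How often such an estimate holds was counted on some computed cases of the class; for further cases it may hold less often.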